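Here is the step you asked about: `[Pd+:1]([c:4]1c(SC)c(N)nc(n1)N1CCN(CC1)C)(<-[P:6](c1ccccc1)(c1ccccc1)c1ccccc1)<-[OH:5][B-:3]1([c:2]2ccc(cc2)F)OCCO1>>[Pd:1](<-[P:6](c1ccccc1)(c1ccccc1)c1ccccc1)([c:4]1c(SC)c(N)nc(n1)N1CCN(CC1)C)(<-[OH:5][B:3]1OCCO1)[c:2]1ccc(F)cc1`. Geometries and energies were produced by a neural network potential named OrbMol v2. Start at the fluorine and cross its benzene ring to C2 at the opposite corner, where the ring is bonded to B3. B3 sits in a ring with both oxygens of an ethanediol unit, and it also holds O5, a hydroxyl oxygen that gives its electrons to Pd1. What happens here is a transmetalation from a bound boronate. From Pd1 the drawing continues to C4 of a pyrimidine ring, which carries a methylthio group, an amino group and a methylpiperazine joined through nitrogen. Pd1 carries triphenylphosphine through P6. Which group moves? C2 leaves B3 for Pd1. This is one step of the cycle, from a complex taken as formed. Does C2 have any contact with the metal before the step begins? C2 already touches Pd1 at the start, though the drawing shows no bond between the two. How far does that carbon travel between its partners? Pd1-C2 moves from 2.33 Å through 2.14 Å in the transition structure to 2.05 Å. C2-B3 is 1.64 Å in the form it leaves and 2.01 Å at the saddle point. What happens to the angle at C2 on the way? In the form it leaves the angle Pd1-C2-B3 is 86°, at the saddle point 75°. What does the oxygen link do as boron lets go of its aryl group? B3-O5 goes from 1.55 Å in the form it leaves to 1.45 Å at the saddle and to 1.38 Å in the form it reaches. Pd1-O5 passes from 2.13 Å in the form it leaves to 2.17 Å at the saddle point. The potential approximates ωB97M-V/def2-TZVPD. How are the atoms arranged around Pd1 at the top of the climb? At the transition state the four atoms on Pd1 pair off, C2 across from P6 and O5 across from C4. At the saddle point the angle P6-Pd1-C2 is 174°, in the form it reaches 174°. Does the pyrimidine carbon take part? Pd1-C4 stands at 1.96 Å in the transition structure, against 1.96 Å in the form it leaves and 1.95 Å in the form it reaches. What does the step cost? Gas-phase electronic energy is meant, counted from the starting minimum. The forward path has a 10.9 kcal/mol barrier. The barrier comes from one initial conformer. The end lies 1.8 kcal/mol below the start. The product then faces a return barrier of 12.7 kcal/mol.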